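In `C/C=[C:7](/[NH+:4]1CCC1)[O-:1].[OH2:8]>>C/C=[C:7](/[N:4]1CCC1)[OH:1].[OH2:8]` we have four bonds to deal with: H4-O8 and O1-H8 form, H4-N4 and O8-H8 break. The step drawn here, read from left to right, is a proton transfer step of an addition of a nitrogen nucleophile to a heterocumulene (the proton moves in the zwitterion over one relay molecule). Partner A is `C/C=[C:7](\[O-:1])[NH+:4]1CCC1`, which bears O1, N4, H4 and C7, and partner B is `[OH2:8]`, which bears H8 and O8.

Let us look at what sits around the reacting atoms. Partner A has a four-membered ring. N4 belongs to that ring, carries H4 and bears a formal positive charge. O1 bears a formal negative charge. Both O1 and N4 stand on C7, and C7 has a double bond to a carbon that carries a methyl group. Partner B offers O8 with two hydrogens, and H8 is the one it gives away. On the right of the arrow both formal charges are gone: O1 carries the former H8, N4 has given up H4, and O8 holds the former H4 in place of H8. Two hydrogens move, then, and O8 is the atom that receives one and releases the other.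

That leaves us with open questions. Do the two hydrogens travel as one event or in separate stages? How far has each bond come at the saddle point? Which partner supplies electrons, and what does each pay to get into shape? How high is the climb, and where does the step end?

We start with the geometry of the saddle point. The optimised structure has 1.44 Å for H4-O8 and 1.08 Å for O1-H8 and 1.13 Å for H4-N4 and 1.39 Å for O8-H8 at the transition state. Distances alone give us no common measure for four different bonds, so we turn to bond orders. The bond orders are of Wiberg's kind, in the IAO basis, at B3LYP-D3(BJ)/ma-def2-SVP (with p functions on hydrogen). Around H8, O1-H8 has covered 67% of the way to its product bond order at the transition state, and O8-H8 has covered 64% of the way to its product bond order. Around H4, H4-O8 has covered 29% of the way to its product bond order, and H4-N4 has covered 27% of the way to its product bond order. As for the sequence, along the path H4-N4 lags behind O8-H8, while along the path H4-O8 and H4-N4 change together.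

Does the path pause anywhere between its two ends? The path has a single stage, with a synchronicity of 0.73 at the transition state. And where does the saddle point lie between reactant and product? The saddle point is central, and the four forming and breaking bonds have made 47% of their change in bond order on average at the transition state.

Now the electrons. In which direction is the orbital gap narrower? The gap from the HOMO of partner B to the LUMO of partner A at B3LYP-D3(BJ)/ma-def2-SVP (with p functions on hydrogen), 9.0 eV, is larger than the gap from the HOMO of partner A to the LUMO of partner B at B3LYP-D3(BJ)/ma-def2-SVP (with p functions on hydrogen), 6.3 eV.

Next comes the price of reaching this shape. What follows is electronic energy at ωB97M-V/def2-TZVP on geometries from B3LYP-D3(BJ)/ma-def2-SVP (with p functions on hydrogen) in a conductor-like polarizable continuum model of water, with each barrier counted from the separated molecules, wherever nothing else is named; the geometries were optimised in that medium too. What does each partner pay? The electronic distortion energy of partner B at B3LYP-D3(BJ)/ma-def2-SVP (with p functions on hydrogen) in a conductor-like polarizable continuum model of water, 48.4 kcal/mol, is larger than that of partner A, 10.8 kcal/mol. Once both are bent, the calculation finds an electronic interaction energy of -57.6 kcal/mol between the two distorted partners at the transition state at B3LYP-D3(BJ)/ma-def2-SVP (with p functions on hydrogen) in a conductor-like polarizable continuum model of water.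

How high is the climb from the separated partners? The calculation gives a barrier of 3.9 kcal/mol at ωB97M-V/def2-TZVP//B3LYP-D3(BJ)/ma-def2-SVP (with p functions on hydrogen) in a conductor-like polarizable continuum model of water, in electronic energy, above the separated molecules. And where does the step end? Its computed end lies at a reaction energy of -4.4 kcal/mol at ωB97M-V/def2-TZVP//B3LYP-D3(BJ)/ma-def2-SVP (with p functions on hydrogen) in a conductor-like polarizable continuum model of water, in electronic energy, between the separate, relaxed molecules of the two sides.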